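Start with the groups on the reacting atoms in `C[C:5](N)([C:8]#N)[C-:7]=[NH2+:3]`. C5 is a saturated carbon with four different neighbours: a methyl group, an amino group, the cyano carbon C8 and the carbon C7. C7 is drawn with a negative formal charge and a double bond to N3, which bears two hydrogens and the positive formal charge. Apart from C5 and N3, C7 has nothing attached. The cyano group therefore sits one atom away from a carbon that has an open position.

The product is `C/[C:5](N)=[C:7](\[C:8]#N)[NH2:3]`. In it the cyano group stands on C7. The bond C5-C8 breaks and the bond C7-C8 forms. In the drawing C7-N3 drops to a single bond, leaving a plain amino group on C7, and C7-C5 rises to a double bond. Both formal charges are gone, and each alkene carbon carries an amino group. The whole change is a shift of the cyano carbon from one carbon to its neighbour. At the saddle point the reacting atoms C5, C7 and C8 form a ring of three atoms.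

The saddle point and the minima on both sides were optimised at B3LYP-D3(BJ)/def2-SVP. The other levels are single points on those geometries. What is open for a chemist who wants to quote a figure for this migration? How high is the barrier at the level of the geometries? What do the other levels give for the same saddle point? By how much does each differ from the geometry's own level?

A word on conventions comes before any figure: energies are given in electronic energy at B3LYP-D3(BJ)/def2-SVP in the gas phase, unless something else is named, and a barrier is counted from the minimum at the reactant end of the path.

For the climb to the three-membered arrangement, on the geometries optimised at B3LYP-D3(BJ)/def2-SVP, the saddle point's and those of the minima on both sides, the barrier in electronic energy above the minimum at the reactant end of the path in the gas phase comes to 23.0 kcal/mol at B3LYP-D3(BJ)/def2-SVP, 22.6 kcal/mol at B3LYP/def2-SVP and 25.4 kcal/mol at M06-2X/def2-TZVP.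

The reaction energies come next, level by level. At the level of the geometries the rearrangement comes with a -46.1 kcal/mol reaction energy in electronic energy between the minima at the two ends of the path at B3LYP-D3(BJ)/def2-SVP in the gas phase. The first single point yields a -46.6 kcal/mol reaction energy in electronic energy between the minima at the two ends of the path at B3LYP/def2-SVP//B3LYP-D3(BJ)/def2-SVP in the gas phase. The second single point yields a -43.1 kcal/mol reaction energy in electronic energy between the minima at the two ends of the path at M06-2X/def2-TZVP//B3LYP-D3(BJ)/def2-SVP in the gas phase.

Now the shifts in the barrier, in the same order of levels. Set against B3LYP-D3(BJ)/def2-SVP, B3LYP/def2-SVP//B3LYP-D3(BJ)/def2-SVP moves the barrier, counted from the minimum at the reactant end of the path, by 0.3 kcal/mol, which counts as about the same, both in electronic energy in the gas phase. Set against B3LYP-D3(BJ)/def2-SVP, M06-2X/def2-TZVP//B3LYP-D3(BJ)/def2-SVP raises the barrier, counted from the minimum at the reactant end of the path, by 2.5 kcal/mol, both in electronic energy in the gas phase.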